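Which bonds have to be made and broken between the labelled atoms in `C[C:8](=[O:6])[N-:1][N+:4]#[C:2]c1ccncc1>>C[c:8]1[o:6][c:2](-c2ccncc2)[n:4][n:1]1`, and what stands on each side of the arrow?

The step drawn here, read from left to right, is a ring closure of an N-acyl nitrile imine to a 1,3,4-oxadiazole.

C2-O6 has to be made: it is a new single bond between the carbon at the end of the nitrile imine unit and the oxygen of the acyl group. No bond has to break outright, and the other changes alter bond multiplicity as drawn. C8-O6, the double bond of the acyl group, drops to a single bond. N1-C8, single in the reactant, rises to a double bond. C2-N4 goes from a triple bond in the reactant to a double bond.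

The reactant is an open chain with two formal charges, the negative one on N1 and the positive one on N4. Its chain runs from the acyl carbon C8 through N1 and N4 to C2. C8 carries a methyl group, and C2 carries a pyridine ring, attached through the ring carbon opposite the pyridine nitrogen.

The product carries no formal charge. Its new five-membered ring holds one oxygen, two nitrogens and two carbons. O6 is flanked by C2 and C8, and N1 and N4 are the adjacent nitrogens.

Reaction energies are differences between the reactant and the product, each at its lowest located minimum; all energies are electronic energies in the gas phase; the two levels differ in how the energy is computed, not in the structures: the geometries are those of B3LYP-D3(BJ)/def2-SVP.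

For this step the calculation gives a reaction energy of -32.7 kcal/mol at B3LYP/def2-SVP and of -33.6 kcal/mol at B3LYP-D3(BJ)/def2-SVP: a shift of -0.9 kcal/mol.

Among the 134 steps counted for this class, the median shift is -0.9 kcal/mol and eight of ten fall between -1.0 kcal/mol and -0.5 kcal/mol; this step, one of those counted, lies inside that span.

For a further step in this class, take 0.9 kcal/mol off its reaction energy at B3LYP/def2-SVP to estimate the one at B3LYP-D3(BJ)/def2-SVP, give or take 0.4 kcal/mol, as far as that span reaches from the median; the margin is on the shift between the two levels alone, not on how accurate either level is.

On this step -32.7 kcal/mol less 0.9 kcal/mol gives -33.6 kcal/mol, which is the value computed at B3LYP-D3(BJ)/def2-SVP to the tenth. With the geometries unchanged, a better level, ωB97M-V/def2-TZVP, gives this step a reaction energy of -42.9 kcal/mol.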